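Which groups sit at the reacting atoms? The step as drawn is `Br[C:3](=[CH2:8])[CH:2]=[O:6].C[C:7](c1ccc(F)cc1)=[CH2:9]>>C[C@:7]1(c2ccc(F)cc2)[O:6][CH:2]=[C:3](Br)[CH2:8][CH2:9]1`. In the aldehyde, bromine sits on C3, which stands between the methylene end C8 and the carbonyl carbon C2, and C2 carries O6. In the alkene, C7 carries a methyl group and a fluorophenyl ring, and its double bond runs to the methylene end C9.

What kind of step joins these two molecules? As drawn, from left to right, this step is a hetero-Diels-Alder reaction of a heterodiene with an alkene.

Which bonds must change? C8-C9 and O6-C7 form. C2-O6 drops to a single bond, C8-C3 drops to a single bond and C9-C7 drops to a single bond, while C3-C2 rises to a double bond. The ring of the product holds six atoms: O6, C2, C3, C8, C9 and C7, with the bromine on C3.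

What would one expect from these structures alone? The forecaster reasoned that the oxygen end of the heterodiene would be a weak partner and that the alkene would have to give up its conjugation with the fluorophenyl ring. The bromine and the electron-rich alkene should activate the pair. The forecaster reasoned that trading two pi bonds for two single bonds would release energy. It expected the new quaternary centre and the lost conjugation to temper that gain.

How high is the barrier? The setting, unless another is named: electronic energy, ωB97M-V/def2-TZVP//B3LYP-D3(BJ)/def2-SVP, the gas phase, with a barrier measured from the separated molecules. The calculation arrives at a 15.5 kcal/mol barrier in electronic energy above the separated molecules at ωB97M-V/def2-TZVP//B3LYP-D3(BJ)/def2-SVP in the gas phase. The blind forecast of 21.0 kcal/mol for the barrier in electronic energy above the separated molecules at ωB97M-V/def2-TZVP//B3LYP-D3(BJ)/def2-SVP in the gas phase lies 5.5 kcal/mol over the calculated value.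

What do other levels make of the same structures? Keeping the structures of the saddle point and of the minima on both sides as B3LYP-D3(BJ)/def2-SVP gave them, the barrier in electronic energy above the separated molecules in the gas phase is 5.9 kcal/mol at B3LYP-D3(BJ)/def2-SVP, 5.9 kcal/mol at B3LYP-D3(BJ)/6-31G(d), 10.4 kcal/mol at B3LYP-D3(BJ)/def2-TZVP, 10.8 kcal/mol at ωB97X-D/def2-SVP and 15.5 kcal/mol at ωB97M-V/def2-TZVP. Three comparisons start from the level that supplied the geometries. For one change of basis, set against B3LYP-D3(BJ)/def2-SVP, B3LYP-D3(BJ)/6-31G(d)//B3LYP-D3(BJ)/def2-SVP moves the barrier, counted from the separated molecules, by 0.0 kcal/mol: the two values count as about the same; both barriers are in electronic energy in the gas phase. For another, set against B3LYP-D3(BJ)/def2-SVP, B3LYP-D3(BJ)/def2-TZVP//B3LYP-D3(BJ)/def2-SVP raises the barrier, counted from the separated molecules, by 4.5 kcal/mol; both barriers are in electronic energy in the gas phase. For a change of functional, set against B3LYP-D3(BJ)/def2-SVP, ωB97X-D/def2-SVP//B3LYP-D3(BJ)/def2-SVP raises the barrier, counted from the separated molecules, by 4.9 kcal/mol; both barriers are in electronic energy in the gas phase.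

Where does the step lead? The path ends with a -23.7 kcal/mol reaction energy in electronic energy between the minima at the two ends of the path at B3LYP-D3(BJ)/def2-SVP in the gas phase. The same minima carry a -26.7 kcal/mol reaction energy in electronic energy between the minima at the two ends of the path at ωB97M-V/def2-TZVP//B3LYP-D3(BJ)/def2-SVP in the gas phase. The separate molecules give a -34.0 kcal/mol reaction energy in electronic energy between the separate, relaxed molecules of the two sides at ωB97M-V/def2-TZVP//B3LYP-D3(BJ)/def2-SVP in the gas phase. The blind forecast of -26.0 kcal/mol for the reaction energy in electronic energy between the separate, relaxed molecules of the two sides at ωB97M-V/def2-TZVP//B3LYP-D3(BJ)/def2-SVP in the gas phase lies 8.0 kcal/mol over the calculated value.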